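In `C[S@@:4]([CH2:3][C:7](F)=[CH2:8])=[O:6]` the sulfur S4 carries a methyl group and the oxygen O6, and its third bond goes to the methylene carbon C3. C3 is joined to C7, which bears a fluorine and a double bond to the methylene end C8. The step as drawn is `C[S@@:4]([CH2:3][C:7](F)=[CH2:8])=[O:6]>>C[S:4][O:6][CH2:8][C:7](F)=[CH2:3]`.

The step drawn here, read from left to right, is a [2,3]-sigmatropic rearrangement of an allylic sulfoxide or selenoxide (the Mislow-Evans type).

Which bonds must change? C8-O6 forms and C3-S4 breaks. C7-C3 rises to a double bond, C8-C7 drops to a single bond, and S4-O6 drops to a single bond. At the transition state the reacting atoms form a ring of five atoms.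

Where should the product lie, and how high should the barrier be? The forecaster reasoned that the fluorine on C7 stays a vinylic fluorine on both sides, so its influence should nearly balance. It reasoned that the stabilization of the sulfoxide would be lost and only partly repaid by the new carbon-oxygen bond, so the product should lie above the reactant. The forecaster argued that the fluorine would draw density from the alkene and weaken the attack of C8 on oxygen, probably mistaking C8 for the nucleophile, which in this rearrangement is normally the sulfoxide oxygen. It also reasoned that the fluorine would ease the departure of C3 from sulfur. The forecaster concluded that the two effects should roughly cancel and leave the height of the barrier to the step itself.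

How high is the saddle point, then? For the numbers that follow, the level is ωB97M-V/def2-TZVP//B3LYP-D3(BJ)/def2-SVP in the gas phase and the energies are given in electronic energy, unless something else is named; a barrier is counted from the reactant at its lowest located minimum. The calculation arrives at a barrier of 28.5 kcal/mol in electronic energy above the reactant at its lowest located minimum at ωB97M-V/def2-TZVP//B3LYP-D3(BJ)/def2-SVP in the gas phase. The blind forecast of 22.0 kcal/mol for the barrier in electronic energy above the reactant at its lowest located minimum at ωB97M-V/def2-TZVP//B3LYP-D3(BJ)/def2-SVP in the gas phase was 6.5 kcal/mol too low.

From where else can the count start? A second starting point is available, and from it the climb comes to a barrier of 28.5 kcal/mol in electronic energy above the minimum at the reactant end of the path at ωB97M-V/def2-TZVP//B3LYP-D3(BJ)/def2-SVP in the gas phase.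

What do other levels make of the same geometries? With the saddle point and the minima on both sides kept as optimised at B3LYP-D3(BJ)/def2-SVP, the barrier in electronic energy above the reactant at its lowest located minimum in the gas phase comes to 14.4 kcal/mol at B3LYP-D3(BJ)/def2-SVP, 16.6 kcal/mol at B3LYP/6-31G(d), 16.1 kcal/mol at B3LYP-D3(BJ)/6-31G(d), 22.4 kcal/mol at M06-2X/6-311+G(d,p) and 28.5 kcal/mol at ωB97M-V/def2-TZVP. Each of these can also be read as a shift from the level of the geometry. First, set against B3LYP-D3(BJ)/def2-SVP, B3LYP/6-31G(d)//B3LYP-D3(BJ)/def2-SVP raises the barrier, counted from the reactant at its lowest located minimum, by 2.2 kcal/mol, both in electronic energy in the gas phase. Second, set against B3LYP-D3(BJ)/def2-SVP, B3LYP-D3(BJ)/6-31G(d)//B3LYP-D3(BJ)/def2-SVP raises the barrier, counted from the reactant at its lowest located minimum, by 1.7 kcal/mol, both in electronic energy in the gas phase. Third, set against B3LYP-D3(BJ)/def2-SVP, M06-2X/6-311+G(d,p)//B3LYP-D3(BJ)/def2-SVP raises the barrier, counted from the reactant at its lowest located minimum, by 8.0 kcal/mol, both in electronic energy in the gas phase.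

What remains is the medium, with three shifts on record. In one case, going from the gas phase to a conductor-like polarizable continuum model of acetonitrile at B3LYP-D3(BJ)/def2-SVP, in electronic energy, raises the barrier, counted from the reactant at its lowest located minimum, by 3.3 kcal/mol. In another, going from the gas phase to the SMD (solvation model based on density) continuum model of acetonitrile at B3LYP-D3(BJ)/def2-SVP, in electronic energy, raises the barrier, counted from the reactant at its lowest located minimum, by 2.4 kcal/mol. In the last, going from the gas phase to a conductor-like polarizable continuum model of toluene at B3LYP-D3(BJ)/def2-SVP, in electronic energy, raises the barrier, counted from the reactant at its lowest located minimum, by 1.8 kcal/mol.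

Where does the step lead? The path ends with a reaction energy of 1.5 kcal/mol in electronic energy between the minima at the two ends of the path at ωB97M-V/def2-TZVP//B3LYP-D3(BJ)/def2-SVP in the gas phase. The calculation also has a reaction energy of 1.5 kcal/mol in electronic energy between the separate, relaxed molecules of the two sides at ωB97M-V/def2-TZVP//B3LYP-D3(BJ)/def2-SVP in the gas phase. Next comes a reaction energy of -9.0 kcal/mol in electronic energy between the minima at the two ends of the path at B3LYP-D3(BJ)/def2-SVP in the gas phase. The blind forecast of 6.0 kcal/mol for the reaction energy in electronic energy between the separate, relaxed molecules of the two sides at ωB97M-V/def2-TZVP//B3LYP-D3(BJ)/def2-SVP in the gas phase was 4.5 kcal/mol too high.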